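`C/[CH:7]=[CH:4]/[O:2][B:6](C)C.C[CH:5]=[O:9]`

Take C7-C5, B6-O9 and O2-B6, the three bonds that have to be made or broken, and hold them against the drawing: `C/[CH:7]=[CH:4]/[O:2][B:6](C)C.C[CH:5]=[O:9]>>C[C@H:7]([CH:4]=[O:2])[C@@H:5](C)[O:9][B:6](C)C`. The step drawn here, read from left to right, is an aldol addition of a boron enolate to an aldehyde over a ring of six in which boron passes from the enolate's oxygen to the aldehyde's.

What do you have on the left? The enolate is `C/[CH:7]=[CH:4]/[O:2][B:6](C)C`: C7 and C4 are joined by a double bond, C7 carries a methyl group and one hydrogen, C4 carries one hydrogen and O2, and O2 is bonded to B6, which bears two methyl groups. The double bond is drawn trans, with the methyl group on C7 opposite O2 across it. Its partner is the aldehyde `C[CH:5]=[O:9]`, in which C5 carries a methyl group and one hydrogen and is double-bonded to O9. And on the right? You find one molecule, `C[C@H:7]([CH:4]=[O:2])[C@@H:5](C)[O:9][B:6](C)C`. Which bonds are new there? C7-C5 forms, and B6-O9 forms. Which one is gone? O2-B6 breaks. What becomes of the multiple bonds? C4-O2 rises to a double bond, C7-C4 drops to a single bond, and O9-C5 drops to a single bond. C4 is now the carbon of an aldehyde group. C7 and C5 are stereocentres, each drawn with a defined configuration.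

Both levels are run on one set of geometries, from B3LYP-D3(BJ)/def2-SVP; each reaction energy is taken between the separate, relaxed molecules of the two sides; the energies are electronic, in the gas phase. From B3LYP/def2-SVP to B3LYP-D3(BJ)/def2-SVP this step's reaction energy goes from -18.5 kcal/mol to -25.1 kcal/mol: a shift of -6.6 kcal/mol. For this class (54 counted steps), the same change of level shifts the reaction energy by -5.6 kcal/mol in the median, by -7.0 kcal/mol to -2.9 kcal/mol in eight of ten; this step, one of those counted, lies inside that span. For a further step in this class, its reaction energy at B3LYP/def2-SVP less 5.6 kcal/mol stands for the one at B3LYP-D3(BJ)/def2-SVP, usually to within 2.7 kcal/mol, as far as that span reaches from the median; the margin is on the shift between the two levels alone, not on how accurate either level is. For this step the rule yields -18.5 kcal/mol less 5.6 kcal/mol, that is -24.1 kcal/mol, where B3LYP-D3(BJ)/def2-SVP gives -25.1 kcal/mol; the difference, 1.0 kcal/mol, is inside the margin.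

How often such an estimate holds was counted on some computed cases of the class; for further cases it may hold less often.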